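What did the forecaster think on seeing `C[C:5]1(C)[CH:3]=[CH:7][CH:8]=[C:9](c2ccc(F)cc2)[S:4]1>>C[C:5](C)=[CH:3]/[CH:7]=[CH:8]\[C:9](c1ccc(F)cc1)=[S:4]`? The forecaster reasoned that a carbon-sulfur double bond should be a weak, poorly overlapping pi bond. It reasoned that this bond would trade badly against the carbon-sulfur single bond and the carbon-carbon pi bond, so the open form should lie above the closed ring.

What can anyone read off the drawing? The ring has six atoms: S4, C5, C3, C7, C8 and C9. Two methyl groups stand on C5, and a fluorophenyl group stands on C9. C3-C7 and C8-C9 are double bonds in the ring as drawn, and S4-C5 is the single bond that links sulfur to the saturated carbon. The step drawn here, read from left to right, is a six-electron ring opening of a 2H-thiopyran, in which the bond from sulfur to the saturated ring carbon breaks, to an open-chain thiocarbonyl compound with a cis middle double bond. On the way to the product, S4-C9 rises to a double bond, C5-C3 rises to a double bond and C7-C8 rises to a double bond. C3-C7 drops to a single bond, and C8-C9 drops to a single bond.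

What would the substituents do to the climb? The forecaster expected the two methyl groups to stabilize the partial positive and radical character building on C5 as the bond to sulfur loosened. It expected the fluorophenyl group to conjugate with the developing carbon-sulfur double bond. Both effects should lower the barrier, and the unfavorable thiocarbonyl should raise it. The forecaster judged the barrier from that balance. And what would the saddle point look like? An open form above the ring should push the transition state toward the product, and the forecaster concluded that it would be late. The breaking bond should be well stretched there.

How long does the breaking bond get? The optimised structures have S4-C5 measuring 1.86 Å at the reactant end of the path and S4-C5 measuring 2.65 Å at the transition state. The forecast of 2.35 Å for S4-C5 came out 0.30 Å too short.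

A distance alone leaves open how much bonding remains, so a second measure has to come in. For that, charges are IAO charges and bond orders are Wiberg bond orders in the IAO basis, at B3LYP-D3(BJ)/def2-SVP. The calculation has S4-C5 with a bond order of 0.26 at the transition state. Beside it stand S4-C9 with a bond order of 1.46, C5-C3 with a bond order of 1.46 and C7-C8 with a bond order of 1.46. Alongside these come C3-C7 with a bond order of 1.36 and C8-C9 with a bond order of 1.32. How far has the breaking bond travelled? S4-C5 stands at 75% of its change in bond order. As to the place of the transition state on the path, the blind forecast that the transition state would be late holds: this is a late transition state. Along the path the bonds change in one stage.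

Does charge shift between the two ends of the breaking bond? The calculation assigns S4 with a charge of 0.14 e at the reactant end of the path and S4 with a charge of -0.12 e at the transition state. The other end of that bond goes from C5 with a charge of -0.01 e at the reactant end of the path to C5 with a charge of 0.13 e at the transition state.

That leaves the energies, and their terms have to be fixed. For these, barriers are counted from the reactant at its lowest located minimum; unless something else is named they are given in electronic energy, in the gas phase, at ωB97M-V/def2-TZVP//B3LYP-D3(BJ)/def2-SVP. What does the open chain cost? The answer is a reaction energy in electronic energy between the separate, relaxed molecules of the two sides at ωB97M-V/def2-TZVP//B3LYP-D3(BJ)/def2-SVP in the gas phase that comes to 19.8 kcal/mol. And how high is the climb to the transition state? The calculation arrives at a barrier of 32.3 kcal/mol in electronic energy above the reactant at its lowest located minimum at ωB97M-V/def2-TZVP//B3LYP-D3(BJ)/def2-SVP in the gas phase. The blind forecast of 27.0 kcal/mol for the barrier in electronic energy above the reactant at its lowest located minimum at ωB97M-V/def2-TZVP//B3LYP-D3(BJ)/def2-SVP in the gas phase came out 5.3 kcal/mol too low.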